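Before any energy is trusted, what do the drawn structures say? The first reactant, `N#C[C:3]1=[CH:1]C[CH:7]=[CH:9]1`, is a five-membered carbon ring with two double bonds and one methylene group. A cyano group sits on C3. C1, C7 and C9 each carry one hydrogen, and the methylene carbon links C1 to C7. The second reactant, `N#C[C:4]#[C:8]C#N`, is an alkyne whose carbons C4 and C8 each bear a cyano group.

Which bonds must change to reach `N#C[C:3]1=[CH:9][C@@H:7]2C[C@H:1]1[C:4](C#N)=[C:8]2C#N`? C1-C4 forms and C7-C8 forms. C1-C3 drops to a single bond, C9-C7 drops to a single bond, and C3-C9 rises to a double bond. The triple bond between the alkyne carbons is drawn double in the product. At the saddle point the reacting atoms form a ring of six atoms.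

What must be fixed before a barrier means anything? The convention comes in one sentence: unless something else is named, an energy here is an electronic energy at B3LYP-D3(BJ)/def2-SVP in the gas phase, and a barrier is counted from the separated molecules. The saddle point and the minima on both sides were optimised at that level, and the other two levels are single points on those structures.

How high is the barrier, and what does each level make of it? In the calculation, keeping the structures of the saddle point and of the minima on both sides as B3LYP-D3(BJ)/def2-SVP gave them, the barrier in electronic energy above the separated molecules in the gas phase is 10.0 kcal/mol at B3LYP-D3(BJ)/def2-SVP, 14.6 kcal/mol at M06-2X/def2-TZVP and 9.0 kcal/mol at PBE0-D3(BJ)/def2-TZVP.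

And where does the product lie against the two reactants? At the level of the geometries the calculation finds a reaction energy in electronic energy between the separate, relaxed molecules of the two sides at B3LYP-D3(BJ)/def2-SVP in the gas phase that comes to -38.2 kcal/mol. The next level yields a reaction energy in electronic energy between the separate, relaxed molecules of the two sides at M06-2X/def2-TZVP//B3LYP-D3(BJ)/def2-SVP in the gas phase that comes to -37.3 kcal/mol. From the third comes a reaction energy in electronic energy between the separate, relaxed molecules of the two sides at PBE0-D3(BJ)/def2-TZVP//B3LYP-D3(BJ)/def2-SVP in the gas phase that comes to -44.6 kcal/mol.

What is left to ask is the size of the shift in the barrier against the level of the geometries. For the one such shift evaluated, set against B3LYP-D3(BJ)/def2-SVP, M06-2X/def2-TZVP//B3LYP-D3(BJ)/def2-SVP raises the barrier, counted from the separated molecules, by 4.6 kcal/mol, both in electronic energy in the gas phase.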